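`COC(=O)[CH:1]=[N+:4]=[N-:9].CC[C:8](C)=[CH2:6]`

Bonds to make: C1-C6 forms and N9-C8 forms, both in the same step. Bonds to downgrade: C1-N4 drops to a single bond, and C6-C8 drops to a single bond. Nothing is drawn as breaking outright: no atom leaves, and both molecules end up whole in one product. N4 and N9 are joined by a double bond in the drawings on both sides. What changes there as drawn is the formal charge: plus on N4 and minus on N9 in the starting diazo compound, none in the product.

Now the partners, so I can find this again. One is methyl diazoacetate, `COC(=O)[CH:1]=[N+:4]=[N-:9]`. C1 is the diazo carbon: it carries one hydrogen and the methyl ester group, attached through the carbonyl carbon. The chain C1, N4, N9 is the dipole, with N9 at its open end. The other is the alkene `CC[C:8](C)=[CH2:6]`. C6 is its bare methylene end, with two hydrogens. C8 is the substituted end, with a methyl group and an ethyl group and no hydrogen.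

The whole thing as one line: `COC(=O)[CH:1]=[N+:4]=[N-:9].CC[C:8](C)=[CH2:6]>>CC[C@:8]1(C)[N:9]=[N:4][C@H:1](C(=O)OC)[CH2:6]1`. At the transition state the reacting atoms form a ring of five atoms: C1, C6, C8, N9, N4.

The product, `CC[C@:8]1(C)[N:9]=[N:4][C@H:1](C(=O)OC)[CH2:6]1`, is a pyrazoline. Its ring has five members, two adjacent nitrogens and three carbons. Going round from C8: N9, N4, C1, C6, and back to C8. The methyl and ethyl groups stay on C8, now a quaternary ring carbon bonded to N9 and C6. The ester group and the hydrogen stay on C1, which is bonded to N4 and C6. C6 is a ring methylene between the two substituted carbons. C1 and C8 are both stereocentres as drawn.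

55 reactions that we have computed ourselves make up a card of this reaction's class: each, as drawn, a 1,3-dipolar cycloaddition of a diazo compound to an alkene, each with a path that joins its two ends; all of them are computed here along the path that bonds the substituted carbon of the alkene to the nitrogen end of the dipole, pair a diazo compound with a 1,1-disubstituted alkene, and vary in the group on the diazo carbon and in the second group on the carbon that bears a methyl group. A barrier counts from the separated molecules; all energies are electronic, at ωB97M-V/def2-TZVP//B3LYP-D3(BJ)/def2-SVP in the gas phase. The card's barriers have a median of 16.9 kcal/mol; eight of ten lie between 11.4 kcal/mol and 22.4 kcal/mol. The card's test on itself: each member is left out in turn and given the median of the others; the mean absolute error is 3.8 kcal/mol, and 31% of the estimates lie within two kcal/mol. This reaction's own estimate, made without it, is 16.7 kcal/mol. The barrier from the calculation itself is 20.4 kcal/mol. Among the card's barriers this one lies inside the span that holds eight of ten. The estimate came out 3.7 kcal/mol too low, a miss about as large as the card's mean error of 3.8 kcal/mol. At the saddle point, C1-C6: between 2.11 Å and 2.24 Å in eight of ten of the card's reactions, 2.19 Å by the card's estimate, 2.23 Å in the calculation; N9-C8: between 2.21 Å and 2.47 Å in eight of ten of the card's reactions, 2.33 Å by the card's estimate, 2.21 Å in the calculation. By how far its bonds have changed, this is an early transition state.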